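Here is the problem as it is set. We take the reaction `C[NH:9]N.C[CH2:5][N:7]=O>>C[CH3:5].C[N:9](N)[N:7]=O` and ask how high the barrier is and what the reaction energy is. The energies are electronic energies at B3LYP-D3/TZVP in the gas phase, each side as the set optimised it, each molecule on its own: the energies and the saddle point come from the RGD1 data set, which assigned the saddle point to this reaction with a trained classifier and reports no path followed from it at a DFT level. Ours are the bond orders (Wiberg, IAO basis) and the IAO charges, at B3LYP-D3(BJ)/def2-SVP on the set's geometries.

We begin with the structures. In `C[NH:9]N` the nitrogen N9 carries a methyl group, an amino group and H9. In `C[CH2:5][N:7]=O` the methylene carbon C5 is bonded to the nitroso nitrogen N7. On the product side we see `C[CH3:5]` and `C[N:9](N)[N:7]=O`. Reading the two sides against each other, N9-H9 breaks and C5-N7 breaks, while C5-H9 forms and N7-N9 forms. The four reacting atoms close a ring of four atoms at the transition state.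

What would one guess from that picture alone? The forecaster reasoned that N9 should be a good nucleophile toward N7, so that the N7-N9 contact should be rather tight at the saddle point. The forecaster pictured the hydrogen transfer as the awkward part, since C5 would have to accept H9 while losing N7 with only a methyl group to help it. It reasoned that overlap in the small ring should be poor, and it expected a costly barrier for that reason. The forecaster thought that the nucleophilic N9 and a weak bond from carbon to the nitroso group would soften the cost somewhat. The C5-H9 contact was expected to be a stretched one.

Now to the geometry of the ring. The optimised saddle point has 1.46 Å for C5-H9 and 2.00 Å for N7-N9 and 1.25 Å for N9-H9 and 2.28 Å for C5-N7 at the transition state. For the hydrogen contact: the forecast of 1.45 Å for C5-H9 is 0.01 Å shorter than the calculated value and counts as a hit. The forecast of 1.75 Å for N7-N9 is 0.25 Å shorter than the calculated value.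

How far has each bond come? On the breaking carbon-nitrogen bond, C5-N7 has made 65% of its change in bond order, and C5-N7 is further along than N7-N9 at the transition state. Over the whole ring, on average the four forming and breaking bonds stand at 48% of their change in bond order at the transition state.

Next the height. The calculation finds a barrier above the separate reactants that comes to 44.1 kcal/mol. As to that energy, the blind forecast of 48.0 kcal/mol for the barrier lies 3.9 kcal/mol over the calculated value. For the balance between the two sides we have a -16.7 kcal/mol reaction energy. The way back has a reverse barrier above the separate products that comes to 60.8 kcal/mol.

Answer: a barrier of 44.1 kcal/mol above the separate reactants at B3LYP-D3/TZVP; a reaction energy of -16.7 kcal/mol at B3LYP-D3/TZVP. A second calculation, at the more reliable ωB97M-V/def2-TZVP//B3LYP-D3(BJ)/def2-SVP and with each molecule at its lowest located minimum, gives this step a forward barrier of 56.8 kcal/mol.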